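What does the step `COC[c:6]1o[cH:2][cH:4][cH:1]1.C[N:8]=[O:5]>>COC[C@:6]12O[C@H:2]([CH:4]=[CH:1]1)[N:8](C)[O:5]2` make of its two molecules, bond by bond? C6 of the furan `COC[c:6]1[cH:1][cH:4][cH:2]o1` carries the methoxymethyl group, and C2, on the other side of the ring oxygen, carries a hydrogen; C1 and C4 are the two ring carbons between them, each with a hydrogen. In the partner, nitrosomethane `C[N:8]=[O:5]`, N8 carries the methyl group and is double-bonded to O5. The step drawn here, read from left to right, is a hetero-Diels-Alder reaction of a diene with a heterodienophile.

Within the furan, the diene is the chain C6, C1, C4, C2; the heterodienophile is the N8-O5 double bond. The product side holds one molecule, the bicyclic adduct `COC[C@@:6]12[CH:1]=[CH:4][C@@H:2](O1)[N:8](C)[O:5]2`. C2-N8 and C6-O5 are its two new bonds, and no bond breaks. C4-C1 rises to a double bond. C2-C4 drops to a single bond, C1-C6 drops to a single bond, and N8-O5 drops to a single bond. C6 is now bonded to the methoxymethyl carbon, the ring oxygen, C1 and O5; C2 is bonded to its hydrogen, the ring oxygen, C4 and N8. Both are stereocentres as drawn. A new six-membered ring runs through C6, C1, C4, C2, N8 and O5, and the ring oxygen bridges C6 and C2 across it.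

Both levels are run on one set of geometries, from B3LYP-D3(BJ)/def2-SVP; electronic energies in the gas phase are used throughout; each reaction energy is taken between the separate, relaxed molecules of the two sides. For this step the calculation gives a reaction energy of -0.4 kcal/mol at B3LYP/def2-SVP and of -6.3 kcal/mol at B3LYP-D3(BJ)/def2-SVP; the shift is -5.9 kcal/mol. For this class (648 counted steps), the shift has its median at -6.7 kcal/mol; -8.3 kcal/mol to -5.1 kcal/mol holds eight of ten; among those counted, this step lies inside that span. With a further step of this class in hand, take 6.7 kcal/mol off its reaction energy at B3LYP/def2-SVP to estimate the one at B3LYP-D3(BJ)/def2-SVP, allowing 1.6 kcal/mol (how far that span reaches from its median); what the margin covers is the shift's spread among the counted steps, not the error of either level. This step by the rule: -0.4 kcal/mol less 6.7 kcal/mol comes to -7.1 kcal/mol; the value computed at B3LYP-D3(BJ)/def2-SVP is -6.3 kcal/mol, 0.8 kcal/mol away, inside the margin.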